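On seeing `C/[N+:1]([CH2-:3])=[CH:5]\c1ccc(F)cc1.C[C:9]#[CH:7]>>C[N:1]1[CH2:3][C:9](C)=[CH:7][C@H:5]1c1ccc(F)cc1` the forecaster reasoned that the unstabilised anionic carbon C3 would be the strongly nucleophilic end of its molecule.

The step drawn here, read from left to right, is a 1,3-dipolar cycloaddition of an azomethine ylide to an alkyne.

Partner A is `[CH2-:3]/[N+:1](C)=[CH:5]/c1ccc(F)cc1`, which bears N1, C3 and C5, and partner B is `[CH:7]#[C:9]C`, which bears C7 and C9.

What must change can be read off the drawing. Partner A carries a positive formal charge on N1 and a negative one on C3. It has a methyl group on N1, a bare methylene end at C3, and a hydrogen and the fluorophenyl ring on C5. Partner B has its methyl group on C9 and a hydrogen on C7. Two bonds form, C3-C9 and C5-C7, and a ring of five atoms closes through N1, C3, C9, C7 and C5. C5-N1 drops to a single bond. In the product C7-C9 is drawn as a double bond.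

How should the two forming bonds compare at the transition state? The forecaster reasoned that C3 would be the more reactive terminus. It reasoned that the negative charge on C5 would spread into the fluorophenyl ring. The forecaster judged that this would leave C3-C9 the shorter of the two forming bonds and C5-C7 the longer.

How high should the climb be? The forecaster judged that an unstabilised ylide meeting an unactivated alkyne should face a real barrier in the gas phase. It reasoned that the strong pi system of the alkyne would resist and that the strongly exothermic step would help.

What should the transition state look like? The forecaster reasoned that forming two sigma bonds would release a great deal of energy. It concluded that the transition state should be early, with both forming bonds long.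

Where do the reacting carbons stand at the saddle point? The calculation locates a transition state with a single imaginary frequency of 336i cm-1, and the reacting atoms there form a ring of five atoms. The optimised structure has a C5-C7 distance of 2.45 Å at the transition state. The forecast of 2.55 Å for C5-C7 is 0.10 Å longer than the calculated value and counts as a hit. The other forming bond has a C3-C9 distance of 2.45 Å. The forecast of 2.25 Å for C3-C9 is 0.20 Å shorter than the calculated value. The motion across the saddle point divides as well: C5-C7 makes up 41% of the stretching of the two forming bonds in the imaginary mode, while C3-C9 makes up 59% of the stretching of the two forming bonds in the imaginary mode.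

What does it cost to reach that point? The setting, unless another is named: electronic energy, ωB97M-V/def2-TZVP//B3LYP-D3(BJ)/def2-SVP, the gas phase, with a barrier measured from the complex of the two partners. Each partner has to pay for its new shape. The electronic distortion energy of partner A at B3LYP-D3(BJ)/def2-SVP in the gas phase, 5.4 kcal/mol, is smaller than that of partner B, 6.6 kcal/mol. Once distorted, the two partners meet with an electronic interaction energy of -12.5 kcal/mol between the two distorted partners at the transition state at B3LYP-D3(BJ)/def2-SVP in the gas phase. For the step itself the calculation gives a barrier that comes to 5.3 kcal/mol above the complex of the two partners, in electronic energy at ωB97M-V/def2-TZVP//B3LYP-D3(BJ)/def2-SVP in the gas phase. The blind forecast of 12.0 kcal/mol for the barrier in electronic energy above the complex of the two partners at ωB97M-V/def2-TZVP//B3LYP-D3(BJ)/def2-SVP in the gas phase lies 6.7 kcal/mol over the calculated value.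

What lies at the end of the path? The step closes with a reaction energy of -82.1 kcal/mol between the minima at the two ends of the path, in electronic energy at ωB97M-V/def2-TZVP//B3LYP-D3(BJ)/def2-SVP in the gas phase. The product has a C5-C7 distance of 1.51 Å at the product end of the path and a C3-C9 distance of 1.51 Å.

How far has each bond come at the transition state? Bond orders are Wiberg bond orders in the IAO basis and charges are IAO charges, at B3LYP-D3(BJ)/def2-SVP. The forming bonds stand at a C5-C7 bond order of 0.21 at the transition state and a C3-C9 bond order of 0.22. Within partner A the calculation shows a C5-N1 bond order of 1.29 and a C3-N1 bond order of 1.33. Within partner B stands a C7-C9 bond order of 2.63. C5-C7 has made 20% of its change in bond order, and C3-C9 has made 21% of its change in bond order. The two forming bonds have made 21% of their change in bond order on average, with a synchronicity of 0.98 at the transition state. At the transition state, C3-C9 and C5-C7 are about equally far along, and along the path the bonds change in one stage. Charge passes between the molecules at this point: partner A has given up 0.11 e of charge at the transition state, and partner B has taken up 0.11 e of charge at the transition state. The blind forecast that the transition state would be early holds: this is an early transition state.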